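What joins to what in this step, and what does each reacting atom carry?

Read the groups straight off the drawing: `[CH:8]#[N+:5][CH2-:1].N#C[C:4]1=[CH:6]CCC1>>N#C[C@@:4]12CCC[C@@H:6]1[CH:8]=[N:5][CH2:1]2`. On the alkene side, C4 carries the cyano group and C6 a single hydrogen. On the other side, C8 carries one hydrogen and C1 two, with N5 between them. The step drawn here, read from left to right, is a 1,3-dipolar cycloaddition of a nitrile ylide to an alkene.

Take the molecules one at a time. The ylide `[CH:8]#[N+:5][CH2-:1]` is an open chain of three heavy atoms: C8 is triple-bonded to N5, which bears a formal positive charge, and N5 is singly bonded to C1, which bears a formal negative charge. The alkene `N#C[C:4]1=[CH:6]CCC1` is a five-membered carbon ring with its double bond between C4 and C6. The product `N#C[C@@:4]12CCC[C@@H:6]1[CH:8]=[N:5][CH2:1]2` carries no formal charge and holds two five-membered rings, one of them containing nitrogen. New on the product side are two bonds: C8-C6 forms and C1-C4 forms. C6-C4 drops to a single bond and is the bond the two rings share. No bond breaks as drawn. The triple bond of the ylide appears as a carbon-nitrogen double bond in the product. C4 and C6 are both drawn as stereocentres in the product, and C4 now has four carbon neighbours.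

Reaction energies are differences between the separate, relaxed molecules of the two sides; the geometries come from B3LYP-D3(BJ)/def2-SVP and stay the same at both levels; the comparison is of electronic energies in the gas phase. For this step the calculation gives a reaction energy of -60.0 kcal/mol at B3LYP/def2-SVP and of -67.8 kcal/mol at B3LYP-D3(BJ)/def2-SVP: the reaction energy shifts by -7.8 kcal/mol. Over 262 counted steps of this class, shifts run from -9.0 kcal/mol to -6.1 kcal/mol in eight cases of ten, with a median of -7.4 kcal/mol; this step, one of those counted, lies inside that span. With a further step of this class in hand, the reaction energy at B3LYP-D3(BJ)/def2-SVP is estimated as the one at B3LYP/def2-SVP less 7.4 kcal/mol; 1.6 kcal/mol is the margin, as far as that span reaches from the median; that margin is on the change of level alone. Applied to this step, the rule turns -60.0 kcal/mol into -67.4 kcal/mol (less 7.4 kcal/mol), against -67.8 kcal/mol at B3LYP-D3(BJ)/def2-SVP; the two values lie 0.4 kcal/mol apart, inside the margin. With the geometries unchanged, a better level, ωB97M-V/def2-TZVP, gives this step a reaction energy of -75.3 kcal/mol.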